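Look at the drawing with me and start with the groups on the reacting atoms: `C[CH2:7][OH:1].C/[N:6]=[CH:4]/c1ccncc1>>C[CH:7]=[O:1].C[NH:6][CH2:4]c1ccncc1`. The step drawn here, read from left to right, is an uncatalysed transfer of two hydrogens from an alcohol to an imine. What sits at C7 in the alcohol, ethanol, `C[CH2:7][OH:1]`? You find a methyl group, O1 and two hydrogens, one of them H7, and O1 carries H1. And the imine, `C/[N:6]=[CH:4]/c1ccncc1`? Its N6 bears a methyl group, and its C4 bears one hydrogen and a pyridine ring, joined through the ring carbon opposite the ring nitrogen; C4-N6 is the double bond. On the right you have two molecules: acetaldehyde, `C[CH:7]=[O:1]`, and an amine, `C[NH:6][CH2:4]c1ccncc1`. Which bonds are new there? H7-C4 forms and H1-N6 forms. Which are gone? H7-C7 breaks and O1-H1 breaks. H7 passes from C7 to C4, and H1 passes from O1 to N6. In the same step C7-O1 rises to a double bond and C4-N6 drops to a single bond. In the amine, C4 carries two hydrogens between the ring and N6, and N6 carries the former H1 beside its methyl group. In acetaldehyde, C7 carries the methyl group, one hydrogen and O1.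

One set of geometries, optimised at B3LYP-D3(BJ)/def2-SVP, serves both levels; the comparison is of electronic energies in the gas phase; each reaction energy is taken between the separate, relaxed molecules of the two sides. The reaction energy of this step is -2.2 kcal/mol at M06-2X/def2-TZVP, -3.8 kcal/mol at ωB97M-V/def2-TZVP; that is a shift of -1.6 kcal/mol. For this class (168 counted steps), the same change of level shifts the reaction energy by -1.2 kcal/mol in the median, by -1.6 kcal/mol to -0.9 kcal/mol in eight of ten; among those counted, this step lies at the lower end of that span. With a further step of this class in hand, its reaction energy at M06-2X/def2-TZVP less 1.2 kcal/mol stands for the one at ωB97M-V/def2-TZVP, give or take 0.4 kcal/mol (how far the span above reaches from its median); it is the shift's spread that the margin measures: how near either level comes to the true value is another matter. On this step: -2.2 kcal/mol less 1.2 kcal/mol gives -3.4 kcal/mol, where ωB97M-V/def2-TZVP gives -3.8 kcal/mol; the difference, 0.4 kcal/mol, is inside the margin.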